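Which bonds have to be made and which broken, and between which labelled atoms, in `COC[N:3]=[N+:2]=[N-:7].c1coc([C:6]#[CH:1])n1>>COC[n:3]1[n:2][n:7][c:6](-c2ncco2)[cH:1]1`?

The step drawn here, read from left to right, is a 1,3-dipolar cycloaddition of an azide to an alkyne.

Two bonds form: N3-C1 and N7-C6. No bond breaks as drawn. N3-N2 and N2-N7 are drawn double in the azide and stand as ring bonds in the product. C1-C6 is drawn triple in the alkyne and also stands as a ring bond in the product.

What are the two molecules on the left? The azide is a chain of three nitrogens, N3, N2 and N7, with a formal positive charge on N2 and a formal negative charge on N7. N3 carries a methoxymethyl group: a methylene carbon bonded to an oxygen, which bears a methyl group. In the alkyne, C1 is the terminal carbon and carries a hydrogen. C6 carries an oxazole ring, a five-membered ring of three carbons, one oxygen and one nitrogen, through the ring carbon that stands between the oxygen and the nitrogen.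

What stands on the right? The product has no formal charges and is built on a new five-membered ring of three nitrogens and two carbons. C1, with its hydrogen, stands between the two substituted ring atoms, N3 and C6.

Reaction energies are differences between the separate, relaxed molecules of the two sides; all energies are electronic energies in the gas phase; the geometries come from B3LYP-D3(BJ)/def2-SVP and stay the same at both levels.

For this step the calculation gives a reaction energy of -77.5 kcal/mol at B3LYP-D3(BJ)/def2-SVP and of -69.5 kcal/mol at B3LYP-D3(BJ)/def2-TZVP: the reaction energy shifts by +8.0 kcal/mol.

Within the class, over 427 counted steps, the median shift is +8.2 kcal/mol and eight of ten fall between +7.1 kcal/mol and +9.3 kcal/mol; this step, one of those counted, lies inside that span.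

For a further step of this class, add 8.2 kcal/mol to its reaction energy at B3LYP-D3(BJ)/def2-SVP to estimate the one at B3LYP-D3(BJ)/def2-TZVP; 1.1 kcal/mol is the margin, as far as that span reaches from the median; that margin is on the change of level alone.

Applied to this step, the rule turns -77.5 kcal/mol into -69.3 kcal/mol (plus 8.2 kcal/mol); the calculation at B3LYP-D3(BJ)/def2-TZVP has -69.5 kcal/mol; the difference, 0.2 kcal/mol, is inside the margin.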